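Question: for `NC(O)([C:5](O)=[O:2])[C:1](N)([OH:7])[CH3:3]>>NC(O)([C:5](O)([OH:2])[CH3:3])[C:1](N)=[O:7]`, what would somebody who has only the drawn structures say about the saddle point and its height, and what does the calculation give?

The forecaster could see the reactant `[CH3:3][C:1](N)([OH:7])C(N)(O)[C:5](=[O:2])O`, the product `[CH3:3][C:5](O)([OH:2])C(N)(O)[C:1](N)=[O:7]`, and which bonds change. It could see no energy, no length and no bond order. The drawings say this much. In the reactant the methyl carbon C3 is bonded to C1, which also bears an amino group and the hydroxyl group O7-H7. C5 is the carbon of the carboxylic acid group, and O2 is its doubly bonded oxygen. One carbon, bearing an amino and a hydroxyl group, is bonded to both C1 and C5. In the product the methyl group is bonded to C5. Between the two drawings C3-C1 breaks and C5-C3 forms. O7-H7 breaks and O2-H7 forms. C1-O7 rises to a double bond, and C5-O2 drops to a single bond. The reacting atoms C1, C3, C5, O2, H7 and O7 make up a ring of six atoms.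

The forecaster reasoned that a methyl group should be a poor migrating group, because it has no pi system to stabilise an arrangement in which C3 is held between two carbons. It expected that holding this arrangement while also shifting the proton would be costly when no acid and no polar medium helps. The forecaster thought that the amino group on C1 would ease the step somewhat. From these points it guessed its barrier. The forecaster judged that the amide gained would about balance what the acid group gives up, so that the step should be near thermoneutral. It therefore expected a central transition state. It expected the proton to sit about evenly between O7 and O2, with O7-H7 guessed slightly the longer of the two.

Now the geometry. The saddle point shows 2.23 Å for C5-C3 and 1.66 Å for O2-H7 and 2.31 Å for C3-C1 and 1.01 Å for O7-H7 at the transition state. For what follows, charges are IAO charges and bond orders are Wiberg bond orders in the IAO basis, at B3LYP-D3(BJ)/def2-SVP on the data set's geometries. On how far the two carbon-carbon bonds have come: C3-C1 has made 71% of its change in bond order at the transition state, and C5-C3 has made 34% of its change in bond order. For the two bonds to the proton, O7-H7 has made 15% of its change in bond order, and O2-H7 has made 13% of its change in bond order. Over the whole set, the four forming and breaking bonds have made 33% of their change in bond order on average, and the calculation gives a synchronicity of 0.61 at the transition state.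

Now the energies. A word on convention: unless something else is named, an energy here is an electronic energy at B3LYP-D3/TZVP in the gas phase, and a barrier is counted from the reactant as the data set optimised it on its own. The energies are the RGD1 data set's own, at B3LYP-D3/TZVP; the set assigned the saddle point to this reaction with a trained classifier and reports no path followed from it at a DFT level; bond orders and charges are ours, at B3LYP-D3(BJ)/def2-SVP on the data set's geometries. The calculation gives a barrier of 56.4 kcal/mol in electronic energy at B3LYP-D3/TZVP in the gas phase (above the reactant as the data set optimised it on its own). Between the two sides it gives a reaction energy of -10.6 kcal/mol in electronic energy at B3LYP-D3/TZVP in the gas phase (between the molecules of the two sides, each as the data set optimised it on its own). At this level the calculation puts the step further downhill than the forecaster's guess of near thermoneutral. For the back reaction it gives a reverse barrier of 67.0 kcal/mol in electronic energy at B3LYP-D3/TZVP in the gas phase (above the product as the data set optimised it on its own).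

The verdicts, item by item. On the height: the blind forecast of 40.0 kcal/mol for the barrier in electronic energy at B3LYP-D3/TZVP in the gas phase (above the reactant as the data set optimised it on its own) came out 16.4 kcal/mol too low. On the position of the saddle point: the blind forecast that the transition state would be central does not hold: the transition state is early. On the bond to the receiving oxygen: the blind forecast of 1.20 Å for O2-H7 at the transition state came out 0.46 Å too short. On the bond to the oxygen that gives up the proton: the forecast of 1.25 Å for O7-H7 came out 0.24 Å too long.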